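Read from `C(Nc1nc2ccccc2s1)(N(C[CH:7]=[CH2:8])c1[c:2]cc(C(F)(F)F)cc1Cl)=O>>[C@H:7]1(CN(C(Nc2sc3c(n2)cccc3)=O)c2[c:2]1cc(C(F)(F)F)cc2Cl)[CH2:8]`, the bonds to be made and broken are these: C7-C2 forms, and nothing is drawn as breaking. C8-C7 falls to a single bond. As drawn, the step is a closure of a five-membered ring by an aryl radical onto an allyl group. In the reactant, C2 is the ring carbon drawn with the unpaired electron; in the product, that electron stands on C8, a methylene carbon attached to C7. The neighbours of C2 in the ring are the carbon bearing nitrogen and a carbon bearing hydrogen. The same ring carries a chlorine on the other carbon next to the nitrogen-bearing one, and a trifluoromethyl group stands opposite the nitrogen-bearing carbon. The nitrogen holds the allyl group, whose methylene carbon is attached to C7, and a carbonyl group bearing the benzothiazolyl amino group. How close do C7 and C2 come at the saddle point, and how long is C8-C7 there? The double bond appears in the calculation as C8-C7 measuring 1.32 Å at the path's reactant end. The saddle-point geometry has a C7-C2 distance of 2.28 Å at the saddle and C8-C7 measuring 1.35 Å at the saddle. The ring-closed structure has C7-C2 at 1.52 Å in the path's last minimum and C8-C7 measuring 1.48 Å at the path's end. How much energy does reaching the saddle point cost? Both energies and geometries were computed with OrbMol v2 (a neural network potential). As to the energies, numbers mean gas-phase electronic energy, counted from the minimum on the reactant side. The calculation shows a barrier of 3.3 kcal/mol. Where does the step finish on the energy scale? The computed balance of the step is a -33.0 kcal/mol reaction energy from the first minimum to the last. The barrier rests on one starting conformer. The potential stands in for ωB97M-V with def2-TZVPD.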